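The bonds that have to be made and broken run between labelled atoms of this reaction: `C/[C:4](=[CH:3]/[C:1](C(F)(F)F)=[O:8])[O:9][C:2](=O)c1cccc([N+](=O)[O-])c1>>C[C:4](/[CH:3]=[C:1](/C(F)(F)F)[O:8][C:2](=O)c1cccc([N+](=O)[O-])c1)=[O:9]`. As drawn, from left to right, this step is a 1,5-shift of an acyl group between the two oxygens of an enol ester of a 1,3-dicarbonyl compound.

What is the reactant? Its chain runs from a methyl group through C4, C3 and C1 to a trifluoromethyl group. C4 carries the methyl group and O9, C3 carries one hydrogen, and C1 carries the trifluoromethyl group and O8, a ketone oxygen. O9 links C4 to C2, the carbonyl carbon of an ester. The other substituent on C2 is a benzene ring with a nitro group meta to C2.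

Which single bonds to C2 change? O8-C2 forms and O9-C2 breaks. C2 is the atom that changes its partner; it keeps its carbonyl oxygen and its benzene ring.

What happens along the chain between the two oxygens? C1-C3 rises to a double bond and C3-C4 drops to a single bond. O8-C1 drops to a single bond and C4-O9 rises to a double bond.

How is the carbon-carbon double bond drawn on each side? In the reactant, O9 and C1 stand cis on the C3-C4 double bond. In the product, C4 and O8 stand cis on the C1-C3 double bond.

What is new in the product? The ester link now runs through O8, on the carbon that bears the trifluoromethyl group, and C4 is a ketone carbon bearing the methyl group and O9.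

The geometries come from B3LYP-D3(BJ)/def2-SVP; the barriers, electronic energies in the gas phase, count from the reactant at its lowest located minimum. This step's barrier reads 15.9 kcal/mol at B3LYP/def2-SVP and 15.7 kcal/mol at B3LYP-D3(BJ)/def2-SVP, a move by -0.2 kcal/mol. Over 160 steps of the class, computed alike, that change has a median of -0.1 kcal/mol; its middle eight tenths run from -1.7 kcal/mol to +0.3 kcal/mol: this step lies inside that span. Between B3LYP/def2-SVP and B3LYP-D3(BJ)/def2-SVP the class's median move is small, -0.1 kcal/mol: on a next step of this class computed alike it is the allowance that counts: 1.6 kcal/mol around the barrier at B3LYP/def2-SVP with the median added, as in eight of ten or more of these steps. For this step the sum is 15.8 kcal/mol and the barrier at B3LYP-D3(BJ)/def2-SVP 15.7 kcal/mol: 0.1 kcal/mol apart, within the allowance.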